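`COC(=O)C[N+:9](=[CH2:2])[CH-:4][CH:6]=[C:7](C)[CH3:1]`

H1-C2 is the bond to be made and H1-C1 the bond to be broken in `COC(=O)C[N+:9](=[CH2:2])[CH-:4][CH:6]=[C:7](C)[CH3:1]>>COC(=O)C[N:9]([CH3:2])/[CH:4]=[CH:6]\[C:7](C)=[CH2:1]`. The step drawn here, read from left to right, is a [1,6] shift of hydrogen from a methyl group, cis to the dipole on the far carbon of the vinyl group, to the methylene end of a vinyl azomethine ylide, giving an N-methyl-1-aminodiene. The reactant is a neutral molecule with two formal charges: N9 carries the positive one and C4 the negative one. N9 is joined by a double bond to C2, a methylene carbon, by a single bond to C4, and by a single bond to a methylene group that carries the methyl ester. C4 bears one hydrogen and is joined to C6, which also bears one hydrogen and stands in a double bond to C7. C7 carries two methyl groups, and one of them is C1, which holds H1. The two carbons that exchange H1 are the end atoms of the chain C1, C7, C6, C4, N9, C2. In the product, C2 is a methyl group on a neutral N9, and N9-C2 drops to a single bond. C6-C4 rises to a double bond with N9 and C7 cis across it, C7-C6 drops to a single bond, and C1-C7 rises to a double bond, which makes C1 a terminal methylene group. The two barriers told here count from the reactant at its lowest located minimum; in this class one molecule passes through the saddle point; all at B3LYP-D3(BJ)/def2-SVP in the gas phase, the geometries and harmonic frequencies too. No vibration is ever at rest; what all of them keep at absolute zero is the zero-point energy, and its change enters the barrier. -1.6 kcal/mol: that is the correction of this step, whose barrier is 3.9 kcal/mol in electronic energy and 2.3 kcal/mol with zero-point energy. With 127 of the class's steps counted the median correction is -1.6 kcal/mol; four in five range from -2.1 kcal/mol to -1.2 kcal/mol; the step told here lies inside that range. A margin of 0.5 kcal/mol around the electronic barrier less 1.6 kcal/mol took in at least four in five of these steps: keep it for a further step. Applied here the rule yields 2.3 kcal/mol, the calculation 2.3 kcal/mol; that leaves 0.0 kcal/mol, which is inside the margin.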